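What happens to the bonds in `CS[C:4](=[S:5])[O:1][CH2:6][CH2:8]c1ccccc1F>>CS[C:4]([SH:5])=[O:1].Fc1ccccc1[CH:8]=[CH2:6]`, and what barrier does this step carry?

The ring in which the bonds change has six atoms at the saddle point: H8, S5, C4, O1, C6 and C8. The step drawn here, read from left to right, is a Chugaev elimination.

The reactant is one neutral molecule, and the reacting atoms stand in it as an open chain: H8 on C8, C8 on C6, C6 on O1, O1 on C4, C4 on S5. The end atoms H8 and S5 share no bond in the reactant. C4 is a thiocarbonyl carbon with three neighbours: S5, joined by a double bond; O1, joined by a single bond; and the sulfur of a methylthio group, also joined by a single bond. O1 carries a two-carbon chain. C6 is the methylene carbon bonded to O1, and C8 is a second methylene carbon bonded to C6. H8 is one of the two hydrogens on C8. The other substituent on C8 is a benzene ring, which bears a fluorine on the carbon next to the one joined to C8.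

C8-H8 breaks and C6-O1 breaks, and the molecule parts into two. H8-S5 forms in the same step. C8-C6 rises to a double bond: one fragment is an alkene, with a terminal methylene at C6 and with C8 bearing one hydrogen and the fluorinated ring. O1-C4 rises to a double bond and C4-S5 drops to a single bond: the other fragment has a carbonyl group at C4, a thiol sulfur S5 bearing the former H8, and the methylthio group still on C4. No atom carries a formal charge in any of the three structures.

B3LYP-D3(BJ)/def2-SVP for energies, geometries and harmonic frequencies alike, an ideal gas at 298.15 K and 1 atm; in this class one molecule passes through the saddle point, and barriers count from the reactant at its lowest located minimum. From electronic to Gibbs free energy a barrier adds three changes: zero-point energy, thermal enthalpy, and entropy times minus the temperature. A correction of -5.9 kcal/mol leads from 40.2 kcal/mol in electronic energy to 34.3 kcal/mol in free energy. The entropy term alone comes to -1.1 kcal/mol: a single molecule keeps its translation and nearly all its rotation on the way to the saddle point. 109 reactions of the class are counted: their median correction is -4.8 kcal/mol, and four of five run from -5.9 kcal/mol to -3.2 kcal/mol; here it lies at the lower end of that range. Taking 4.8 kcal/mol off the electronic barrier of each of these reactions gave the one in free energy to within 1.6 kcal/mol in at least four cases in five: the margin to keep. For this reaction the median correction gives 35.4 kcal/mol, the computed barrier 34.3 kcal/mol: a gap of 1.1 kcal/mol, inside the margin.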